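Let us put the step on the board and look at it for a while: `CCOC(=O)[C:5]1=[C:1](C)[C:7](=[O:10])[C:4](=[O:6])[O:8]1>>CCOC(=O)[C:5]([C:1](C)=[C:7]=[O:10])=[O:8].[C-:4]#[O+:6]`.

The forecaster thought of C4 as the atom that leaves, taking O6 along as carbon monoxide. The step drawn here, read from left to right, is a loss of carbon monoxide from a furan-2,3-dione to an alpha-oxoketene.

We read the left side slowly. The reactant is a five-membered ring, with an ester group and a methyl group on the two carbons of its double bond. C4 carries O6, C7 carries O10, and O8, the ring oxygen, is bonded to C4 and C5. Comparing the two sides, we see that O8-C4 and C4-C7 must break. O8-C5 rises to a double bond, C7-C1 rises to a double bond, and C1-C5 drops to a single bond. The ester group and the methyl group stay on C5 and C1, and C7 ends up in the ketene with O10.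

Now we go back to the forecaster's reasoning. It reasoned that two bonds to one carbon must break at once, and it expected that to need a hard push. The forecaster argued that the strong triple bond of carbon monoxide should be the payoff. The forecaster guessed a figure for the barrier from that balance. It thought that O8-C4 should be the more polar and weaker bond, and that it should be the longer one at the transition state. It expected C4-C7 to trail behind. The forecaster judged that both bonds should be stretched yet still unbroken, and it concluded that the transition state should be central.

Now we turn to the saddle point itself, which has a single imaginary frequency of 241i cm-1. We begin with the carbon-oxygen bond, and along the path we write down O8-C4 at 1.38 Å at the reactant end of the path and then O8-C4 at 2.11 Å at the transition state. The forecast of 2.05 Å for O8-C4 came out 0.06 Å too short, which counts as a hit.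

The other ring bond of the departing carbon goes on the board beside it, with C4-C7 at 1.56 Å at the reactant end of the path and then C4-C7 at 2.08 Å at the transition state. The forecast of 1.95 Å for C4-C7 came out 0.13 Å too short, which counts as a hit.

Lengths alone leave open how far each bond has travelled, so we need a second measure. A word on our bookkeeping: the bond orders are of Wiberg's kind, in the IAO basis and the charges are IAO charges, at B3LYP-D3(BJ)/def2-SVP. At the saddle point we note an O8-C4 bond order of 0.22 at the transition state and a C4-C7 bond order of 0.35. O8-C4 has covered 79% of the way to its product bond order, and C4-C7 has covered 60% of the way to its product bond order. The two breaking bonds have made 69% of their change in bond order on average. The blind forecast that the transition state would be central does not hold: this is a late transition state.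

What about the remaining ring bonds at that point? We find an O8-C5 bond order of 1.60 at the transition state, a C7-C1 bond order of 1.41 and a C1-C5 bond order of 1.21. As for the course of the path, along the path the bonds change in one stage, and along the path O8-C4 changes before C4-C7.

That leaves the energy, so we start a fresh column on the board. Barriers are counted from the reactant at its lowest located minimum; unless something else is named they are given in free energy (harmonic, 1 atm), in the gas phase, at ωB97M-V/def2-TZVP//B3LYP-D3(BJ)/def2-SVP. For the step as a whole, the calculation has a -2.8 kcal/mol reaction energy in free energy (harmonic, 1 atm) between the separate, relaxed molecules of the two sides at ωB97M-V/def2-TZVP//B3LYP-D3(BJ)/def2-SVP in the gas phase.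

A glance at the medium comes next. Going from the gas phase to the SMD (solvation model based on density) continuum model of toluene at B3LYP-D3(BJ)/def2-SVP, in electronic energy, raises the barrier, counted from the reactant at its lowest located minimum, by 2.2 kcal/mol. Going from the gas phase to the SMD (solvation model based on density) continuum model of acetonitrile at B3LYP-D3(BJ)/def2-SVP, in electronic energy, raises the barrier, counted from the reactant at its lowest located minimum, by 3.5 kcal/mol.

Finally we write the height of the saddle point across the methods: on the geometries optimised at B3LYP-D3(BJ)/def2-SVP, the saddle point's and those of the minima on both sides, the barrier in free energy (harmonic, 1 atm) above the reactant at its lowest located minimum in the gas phase comes to 29.3 kcal/mol at B3LYP-D3(BJ)/def2-SVP, 32.5 kcal/mol at PBE0-D3(BJ)/def2-TZVP, 29.5 kcal/mol at ωB97X-D/6-311+G(d,p), 34.5 kcal/mol at ωB97X-D/def2-SVP and 28.4 kcal/mol at ωB97M-V/def2-TZVP. The blind forecast of 31.0 kcal/mol for the barrier in free energy (harmonic, 1 atm) above the reactant at its lowest located minimum at ωB97M-V/def2-TZVP//B3LYP-D3(BJ)/def2-SVP in the gas phase came out 2.6 kcal/mol too high.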